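`C/C=C(OC)/[CH:5]=[CH:3]\[CH:7]=[CH:8]/[CH3:1]`

In the reactant, C1 is a methyl carbon that carries H1, and it is bonded to C8. C8 and C7 share a double bond, a single bond joins C7 to C3, and C3 and C5 share another double bond. C5 bears one hydrogen and stands next to the carbon that holds the methoxy group and the ethylidene group. The step is drawn as `C/C=C(OC)/[CH:5]=[CH:3]\[CH:7]=[CH:8]/[CH3:1]>>C/C=C(\OC)[CH2:5]/[CH:3]=[CH:7]\[CH:8]=[CH2:1]`. As drawn, from left to right, this step is a [1,5]-sigmatropic hydrogen shift. As drawn, H1-C1 breaks, H1-C5 forms, C3-C5 drops to a single bond, C8-C7 drops to a single bond, C1-C8 rises to a double bond and C7-C3 rises to a double bond. In the product, C5 is a methylene carbon between C3 and the carbon with the methoxy group, and C1 is a terminal methylene carbon. The carbon with the methoxy group and the ethylidene group keeps both.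

How high does the saddle point of this shift stand above the reactant? And which value belongs to each kind of energy, when one and the same saddle point is counted in several ways? Unless something else is named, an energy here is an electronic energy at ωB97M-V/def2-TZVP on geometries from B3LYP-D3(BJ)/def2-SVP in the gas phase, and a barrier is counted from the reactant at its lowest located minimum. Starting from the bare electronic energy, the calculation finds a barrier in electronic energy above the reactant at its lowest located minimum at ωB97M-V/def2-TZVP//B3LYP-D3(BJ)/def2-SVP in the gas phase that comes to 41.5 kcal/mol. Zero-point energy enters next, and the same saddle point shows a barrier in electronic energy with zero-point energy above the reactant at its lowest located minimum at ωB97M-V/def2-TZVP//B3LYP-D3(BJ)/def2-SVP in the gas phase that comes to 38.6 kcal/mol. The enthalpy of activation is the enthalpy of the saddle point minus the enthalpy of the reactant. For this shift, that quantity appears as a barrier in enthalpy above the reactant at its lowest located minimum at ωB97M-V/def2-TZVP//B3LYP-D3(BJ)/def2-SVP in the gas phase that comes to 37.7 kcal/mol. Free energy comes next, with a barrier in free energy (harmonic, 1 atm) above the reactant at its lowest located minimum at ωB97M-V/def2-TZVP//B3LYP-D3(BJ)/def2-SVP in the gas phase that comes to 39.8 kcal/mol. The low modes, treated after Grimme, bring a barrier in free energy (low modes after Grimme, 1 atm) above the reactant at its lowest located minimum at ωB97M-V/def2-TZVP//B3LYP-D3(BJ)/def2-SVP in the gas phase that comes to 39.6 kcal/mol. The standard state is the remaining choice. Taken at its other setting, the harmonic treatment brings a barrier in free energy (harmonic, 1 M) above the reactant at its lowest located minimum at ωB97M-V/def2-TZVP//B3LYP-D3(BJ)/def2-SVP in the gas phase that comes to 39.8 kcal/mol. With the low modes after Grimme, that standard state brings a barrier in free energy (low modes after Grimme, 1 M) above the reactant at its lowest located minimum at ωB97M-V/def2-TZVP//B3LYP-D3(BJ)/def2-SVP in the gas phase that comes to 39.6 kcal/mol.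

What remains is where the step leads. The shift has a 4.3 kcal/mol reaction energy in electronic energy between the minima at the two ends of the path at B3LYP-D3(BJ)/def2-SVP in the gas phase. The step ends with a 2.4 kcal/mol reaction energy in electronic energy between the minima at the two ends of the path at ωB97M-V/def2-TZVP//B3LYP-D3(BJ)/def2-SVP in the gas phase.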